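Both reactions start from `[CH2:2]=[N+:6]=[N-:7]`, with C2 at its carbon end and N7 at its terminal nitrogen. The alkene partner is `[CH2:3]=[C:4](C)[N+](=O)[O-]` in the nitro member and `[CH2:3]=[C:4](C)COC` in the methoxymethyl member. In each alkene C3 is a bare methylene end, and C4 carries a methyl group and one other group. That other group is the only difference: a nitro group bonded to C4 through its nitrogen, or a methoxymethyl group bonded to C4 through a methylene carbon. Both sit on an atom that gains a bond. C2-C3 forms, N7-C4 forms, and the products `C[C@]1([N+](=O)[O-])CCN=N1` and `COC[C@@]1(C)CCN=N1` each hold a ring of five atoms.

What should this one change do to the barrier? The forecaster reasoned that the diazo compound would act as a nucleophilic dipole. It expected the nitro group to pull electron density out of the double bond and to lower the empty orbital of the alkene. The methoxymethyl group was thought to be essentially an alkyl substituent with none of this effect. The forecaster expected the nitro member to have the clearly lower barrier. It also expected activation by a directly attached nitro group to be strong rather than subtle, and it guessed that the gap between the members would be large.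

Energies are given in electronic energy at ωB97M-V/def2-TZVP//B3LYP-D3(BJ)/def2-SVP in the gas phase, unless something else is named, and a barrier is counted from the separated molecules. The blind forecast that the nitro member would have the lower barrier holds: the barrier in electronic energy above the separated molecules at ωB97M-V/def2-TZVP//B3LYP-D3(BJ)/def2-SVP in the gas phase for the nitro member, 9.4 kcal/mol, is lower than that for the methoxymethyl member, 17.0 kcal/mol. On the size of the gap, the blind forecast of 7.0 kcal/mol for the gap by which the nitro member would lie below the other, both barriers taken in electronic energy above the separated molecules at ωB97M-V/def2-TZVP//B3LYP-D3(BJ)/def2-SVP in the gas phase, came out 0.6 kcal/mol too small, which counts as a hit. The barrier in electronic energy above the separated molecules at ωB97M-V/def2-TZVP//B3LYP-D3(BJ)/def2-SVP in the gas phase of the methoxymethyl member lies 7.6 kcal/mol above that of the nitro member.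

What do the two transition states look like? By bond order is meant the Wiberg bond order in the IAO basis, by charge the IAO charge, at B3LYP-D3(BJ)/def2-SVP. The change sits on C4. The bond to ask about next is N7-C4, the one that closes on that carbon. In the optimised structures, N7-C4 at the transition state of the methoxymethyl member, 2.33 Å, is shorter than that bond at the transition state of the nitro member, 2.48 Å.

How far has the other new bond come? This is C2-C3, the bond between the diazo carbon and the methylene end. The calculation finds that C2-C3 at the transition state of the methoxymethyl member, 2.23 Å, is longer than that bond at the transition state of the nitro member, 2.15 Å. C2-C3 is further along than N7-C4 at the transition state of the nitro member. The transition state is early in both members.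

Where does charge sit on the atoms of the new bonds? For the nitrogen end, the charge on N7 at the transition state of the nitro member, -0.06 e, is more positive than that at the transition state of the methoxymethyl member, -0.11 e. For the carbon atoms of the other new bond, the charge on C2 at the transition state of the nitro member, -0.27 e, and that at the transition state of the methoxymethyl member, -0.28 e, are about the same, and the charge on C3 at the transition state of the nitro member, -0.27 e, is more positive than that at the transition state of the methoxymethyl member, -0.30 e. The atom that bears the changed group has a charge of 0.00 e on C4 at the transition state of the nitro member, beside a charge of -0.02 e on C4 at the transition state of the methoxymethyl member.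

Where does the step end? Once the ring has closed, the reaction energy in electronic energy between the separate, relaxed molecules of the two sides at ωB97M-V/def2-TZVP//B3LYP-D3(BJ)/def2-SVP in the gas phase for the nitro member, -39.2 kcal/mol, is higher than that for the methoxymethyl member, -41.4 kcal/mol.

Does a distance at the transition state go along with the barrier in this pair?

In this pair the lower barrier in electronic energy above the separated molecules at ωB97M-V/def2-TZVP//B3LYP-D3(BJ)/def2-SVP in the gas phase goes with the shorter C2-C3 distance at the transition state.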